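Looking at the two drawings, the forecaster thought at once of a hydrogen passed round a ring while a carbon-carbon bond is made, an ene-type group transfer. Let us put the structures on the board before we follow that thought. For the names, partner A is `C=[CH:6][CH:9]([OH:8])NC`, which bears H8, C6, O8 and C9, and partner B is `[CH2:4]=[NH:5]`, which bears C4 and N5. In partner A the carbon C9 bears the vinyl carbon C6, the hydroxyl oxygen O8 and a methylamino group, and O8 bears H8. In partner B the carbon C4 is doubly bonded to N5. The whole change reads `[NH:5]=[CH2:4].C=[CH:6][CH:9](NC)[OH:8]>>CN[CH:9]=[O:8].C=[CH:6][CH2:4][NH2:5]`. Two bonds form and two bonds break. C4-C6 forms and N5-H8 forms. C6-C9 breaks and H8-O8 breaks. The products are `CN[CH:9]=[O:8]` and `C=[CH:6][CH2:4][NH2:5]`. The reacting atoms C4, C6, C9, O8, H8 and N5 make a ring of six atoms at the transition state.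

Now the forecaster's reasoning. The forecaster argued that the methylamino group on C9 would push electron density into the developing carbonyl group, so that C6-C9 should loosen readily. It reasoned that the amide product would be strongly stabilised, and that the step should therefore release a large amount of energy. The forecaster pictured the hydroxyl hydrogen leaning toward a basic imine nitrogen while a nucleophilic carbon would lean toward the imine carbon. To the forecaster this polarisation should make the climb easier than in an all-carbon ene process, and it expected a moderate barrier. From the expected release of energy the forecaster inferred that the transition state should be early. The oxygen-hydrogen bond was expected to be only a little stretched there, and the new carbon-carbon bond was expected to be still long.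

We turn to the optimised saddle point and go round the ring bond by bond. We begin with the new carbon-carbon bond, and the structure shows C4-C6 at 2.00 Å at the transition state. On this distance, the forecast of 2.25 Å for C4-C6 came out 0.25 Å too long. For scale, the finished bond is C4-C6 at 1.51 Å at the product end of the path. Next we ask where the hydrogen sits. On the oxygen side we start from H8-O8 at 0.99 Å at the reactant end of the path, and the saddle point has H8-O8 at 1.54 Å at the transition state. The forecast of 1.08 Å for H8-O8 came out 0.46 Å too short. On the nitrogen side of the same hydrogen we find N5-H8 at 1.08 Å. The carbon-carbon bond that has to go is C6-C9 at 1.76 Å.

Lengths are one measure, and bond orders give us another. A word on definitions: bond orders are Wiberg bond orders in the IAO basis and charges are IAO charges, at B3LYP-D3(BJ)/def2-SVP. For the two bonds to hydrogen, H8-O8 has made 80% of its change in bond order at the transition state, and N5-H8 has made 78% of its change in bond order. For the two carbon-carbon bonds, C4-C6 has made 44% of its change in bond order, and C6-C9 has made 32% of its change in bond order. As to the sequence of the hydrogen and the carbon frame, along the path C4-C6 lags behind H8-O8, and along the path H8-O8 changes before C6-C9. Over the whole ring, on average the four forming and breaking bonds stand at 58% of their change in bond order at the transition state. Concerning the place of the saddle point on the path, the blind forecast that the transition state would be early does not hold: the transition state is central.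

What remains is the height of the climb, and for that we need a convention: barriers are counted from the separated molecules; unless something else is named they are given in electronic energy, in the gas phase, at ωB97M-V/def2-TZVP//B3LYP-D3(BJ)/def2-SVP. We look at the cost of bending each partner into its shape at the saddle point, and here the electronic distortion energy of partner A at B3LYP-D3(BJ)/def2-SVP in the gas phase, 96.1 kcal/mol, is larger than that of partner B, 11.4 kcal/mol. The bookkeeping closes at the level of the geometry: the 96.1 kcal/mol of electronic energy to distort partner A, the 11.4 kcal/mol of electronic energy to distort partner B and the electronic interaction energy of -74.4 kcal/mol between them add up to the barrier of 33.1 kcal/mol in electronic energy above the separated molecules at B3LYP-D3(BJ)/def2-SVP in the gas phase. The energy between the two sides comes out as a reaction energy of -26.6 kcal/mol in electronic energy between the separate, relaxed molecules of the two sides at ωB97M-V/def2-TZVP//B3LYP-D3(BJ)/def2-SVP in the gas phase. With the refined energy on the same geometry we arrive at a barrier of 45.7 kcal/mol in electronic energy above the separated molecules at ωB97M-V/def2-TZVP//B3LYP-D3(BJ)/def2-SVP in the gas phase. Against that value, the blind forecast of 27.0 kcal/mol for the barrier in electronic energy above the separated molecules at ωB97M-V/def2-TZVP//B3LYP-D3(BJ)/def2-SVP in the gas phase came out 18.7 kcal/mol too low.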